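What becomes of the barrier of this step when the calculation changes, and what do I allow for on the next step of its kind?

Let us begin with the groups around the reacting atoms in this reaction: `C[S@@:6](=[O:1])[CH2:9][CH2:2]c1cccc(C#N)c1>>C[S:6][OH:1].N#Cc1cccc([CH:2]=[CH2:9])c1`. Sulfur S6 carries three groups: a methyl group, the oxygen O1 and the methylene carbon C9. C9 is joined to C2, a second methylene carbon, which bears H2 and a benzene ring. That ring has a cyano group meta to the chain, and the sulfur is drawn with a defined configuration. So the reactant `C[S@@](=O)CCc1cccc(C#N)c1` is one molecule with a chain of two carbons between sulfur and ring, and the right-hand side holds two molecules, `CSO` and `C=Cc1cccc(C#N)c1`.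

As drawn, from left to right, this step is a sulfoxide syn elimination.

Now take the changes bond by bond. The H2-C2 bond breaks, and H2 goes to the oxygen on sulfur: the H2-O1 bond forms. The C9-S6 bond breaks as well, and this is the bond that parts the carbon chain from sulfur. The C2-C9 bond rises to a double bond, and the S6-O1 bond drops to a single bond. The methyl group on S6, the benzene ring and the cyano group lose none of their bonds. What is new on the right is a vinyl group on the ring, with C2 bearing the ring and C9 as its methylene end, and a sulfur S6 that bears the methyl group and O1, with O1 now bearing the former H2.

Both barriers are electronic energies in the gas phase, counted from the reactant at its lowest located minimum, on geometries from B3LYP-D3(BJ)/def2-SVP. From B3LYP-D3(BJ)/def2-SVP to ωB97M-V/def2-TZVP this step's barrier goes from 23.1 kcal/mol to 33.8 kcal/mol: by +10.7 kcal/mol. The 35 steps of its class computed alike show +12.0 kcal/mol in the median for that change, eight of ten between +10.6 kcal/mol and +13.9 kcal/mol: this step lies inside that span. What to allow for on a next step of this class computed alike: 1.9 kcal/mol around the barrier at B3LYP-D3(BJ)/def2-SVP with the class's median added, as in eight of ten or more of these steps. For this step the sum is 35.1 kcal/mol and the barrier at ωB97M-V/def2-TZVP 33.8 kcal/mol: 1.3 kcal/mol apart, within the allowance; with nothing added the two barriers lie 10.7 kcal/mol apart; this step is itself among the 35 steps counted.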